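In `CC(=O)/[CH:6]=[N+:9](/C)[O-:5].CO/[CH:3]=[CH:2]/C>>CO[C@H:3]1[C@H:6](C(C)=O)[N:9](C)[O:5][C@@H:2]1C`, an acetyl group sits on C6, next to N9, which carries a methyl group and O5. Across the double bond C3-C2, C3 carries a methoxy group and C2 a methyl group. The step drawn here, read from left to right, is a 1,3-dipolar cycloaddition of a nitrone to an alkene. C6-C3 and O5-C2 form, so a five-membered ring closes through C6, C3, C2, O5 and N9, while C6-N9 and C3-C2 each drop to a single bond. The transition state examined here is exo, with the acetyl carbonyl group s-trans to the C6-N9 double bond. Endo and exo go by the alkene's methyl group here, and not by its ether group.

The forecaster reasoned that the acetyl group would make the nitrone electron-poor. It expected the main orbital pairing to join the filled pi orbital of the alkene to the empty pi orbital of the nitrone. The forecaster judged that joining C6 to C3 and O5 to C2 was the mismatched orientation. A barrier above that of the matched orientation should result. The forecaster mistakenly thought that well-polarized partners would limit that penalty, whereas polarization usually widens the gap between the two orientations. For the overall energy, the forecaster reasoned that two pi bonds would give way to two sigma bonds in a five-membered ring. It expected lost conjugation at the acetyl group and at the methoxy group to trim the energy released. The step should still run clearly downhill.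

For the numbers that follow, unless the sentence names something else, read every energy as electronic energy at ωB97M-V/def2-TZVP on geometries from B3LYP-D3(BJ)/def2-SVP in the gas phase and every barrier as measured from the separated molecules. On that footing the calculation arrives at a barrier that comes to 15.2 kcal/mol above the separated molecules, in electronic energy at ωB97M-V/def2-TZVP//B3LYP-D3(BJ)/def2-SVP in the gas phase. The blind forecast of 17.0 kcal/mol for the barrier in electronic energy above the separated molecules at ωB97M-V/def2-TZVP//B3LYP-D3(BJ)/def2-SVP in the gas phase came out 1.8 kcal/mol too high, which counts as a hit.

The kind of energy comes next. Zero-point energy enters with a barrier that comes to 15.7 kcal/mol above the separated molecules, in electronic energy with zero-point energy at ωB97M-V/def2-TZVP//B3LYP-D3(BJ)/def2-SVP in the gas phase. Enthalpy comes with a barrier that comes to 15.3 kcal/mol above the separated molecules, in enthalpy at ωB97M-V/def2-TZVP//B3LYP-D3(BJ)/def2-SVP in the gas phase. The free energy of activation is the free-energy difference between the saddle point and the starting state, the quantity that enters a rate expression. Its harmonic form appears as a barrier that comes to 28.6 kcal/mol above the separated molecules, in free energy (harmonic, 1 atm) at ωB97M-V/def2-TZVP//B3LYP-D3(BJ)/def2-SVP in the gas phase. A separate treatment of the low modes gives a barrier that comes to 29.2 kcal/mol above the separated molecules, in free energy (low modes after Grimme, 1 atm) at ωB97M-V/def2-TZVP//B3LYP-D3(BJ)/def2-SVP in the gas phase. The standard state is the remaining choice, and the harmonic form then reads as a barrier that comes to 26.7 kcal/mol above the separated molecules, in free energy (harmonic, 1 M) at ωB97M-V/def2-TZVP//B3LYP-D3(BJ)/def2-SVP in the gas phase. With both choices made, the figure is a barrier that comes to 27.3 kcal/mol above the separated molecules, in free energy (low modes after Grimme, 1 M) at ωB97M-V/def2-TZVP//B3LYP-D3(BJ)/def2-SVP in the gas phase.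

Where does the count start? The two partners also form a complex, and from that zero the calculation has a barrier that comes to 20.6 kcal/mol above the complex of the two partners, in electronic energy at ωB97M-V/def2-TZVP//B3LYP-D3(BJ)/def2-SVP in the gas phase. The same zero serves for a barrier that comes to 23.2 kcal/mol above the complex of the two partners, in free energy (harmonic, 1 M) at ωB97M-V/def2-TZVP//B3LYP-D3(BJ)/def2-SVP in the gas phase. The distance between the two zeros can also be read at the level of the geometries. Counted from the complex of the two partners the barrier in electronic energy at B3LYP-D3(BJ)/def2-SVP in the gas phase is 7.7 kcal/mol higher than counted from the separated molecules. Keep basis-set superposition in mind: with a double-zeta basis, partners that sit close use each other's basis functions, so the complex and the saddle point both come out a few kcal/mol too low relative to the separated molecules.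

The path ends in the product. Its two ends have a -27.8 kcal/mol reaction energy between the minima at the two ends of the path, in electronic energy at ωB97M-V/def2-TZVP//B3LYP-D3(BJ)/def2-SVP in the gas phase. The same minima carry a -19.0 kcal/mol reaction energy between the minima at the two ends of the path, in electronic energy at B3LYP-D3(BJ)/def2-SVP in the gas phase. The relaxed molecules have a -33.2 kcal/mol reaction energy between the separate, relaxed molecules of the two sides, in electronic energy at ωB97M-V/def2-TZVP//B3LYP-D3(BJ)/def2-SVP in the gas phase. The blind forecast of -28.0 kcal/mol for the reaction energy in electronic energy between the separate, relaxed molecules of the two sides at ωB97M-V/def2-TZVP//B3LYP-D3(BJ)/def2-SVP in the gas phase came out 5.2 kcal/mol too high.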